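Here is the molecule you asked about: `O=S(=O)(c1ccc2c(c1)OCCO2)[N:1]1[CH2:5][CH2:3][N:2](S(=O)(=O)c2cc(F)c(F)cc2F)[CH2:4][CH2:6]1`. Start at the benzodioxine end, where a benzene ring is fused to an oxygen-bearing ring. That benzene ring carries a sulfonyl group, and its sulfur is bonded to N1. N1 sits in a saturated ring, and from it the path runs through C5 and C3 to N2 on one side and through C6 and C4 to N2 on the other. N2 carries the second sulfonyl group, which leads out to a fluorinated benzene ring at the far end. How much energy does this motion take? The motion is a piperazine ring leaving its chair. The moving atoms are C6-C4-N2-C3-C5-N1, and the ethylene bridges C3-C5 and C4-C6 join the nitrogens. Both aryl ends ride along, and every bond stays in place. A neural network potential named OrbMol v2 provided both energies and geometries.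

A forecaster, given only the drawing and the motion, saw a chair with N1 and N2 opposite each other, each bearing an arylsulfonyl group. The forecaster reasoned that sulfonyl nitrogens were only weakly pyramidal, which removed the usual axial or equatorial penalty there and softened torsions about the carbon-nitrogen bonds. The only costly eclipsing, in that view, lay about C3-C5 and C4-C6, where methylene hydrogens passed each other. Taking the all-carbon ring as a reference, the forecaster placed the barrier slightly under it, as most ring bonds involved nitrogen. Against that stood the stiffer pucker around the ethylene bridges, the eclipsing of one bridge at the half-chair-like transition state, and sulfonyl oxygens rubbing against methylene hydrogens as the groups swung to pseudo-equatorial positions. The twist-boat was placed slightly below the carbocyclic gap, with nitrogen flattening relieving some strain. The electron-poor and electron-rich aryl rings were judged too far apart to offer more than a small stabilisation by folding.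

Now the calculation. A chair lies at the start and a twist-boat at the end. The potential mimics ωB97M-V in def2-TZVPD. The total pucker of the ring goes from 0.55 Å in the chair to 0.54 Å at the saddle point and to 0.69 Å in the twist-boat. The angle sum at N1 reads 349° at the transition state, against about 345° in the chair and about 355° in the twist-boat. The zero is the starting form, in gas-phase electronic energy. Leaving its start, the ring crosses a barrier of 6.9 kcal/mol. The barrier comes from a single initial conformer. The guess for the barrier, 9.0 kcal/mol, ended up 2.1 kcal/mol too high. The step ends 2.4 kcal/mol above its start. On end minus start the forecaster said 4.5 kcal/mol, which is 2.1 kcal/mol too high. The twist-boat sits behind a barrier of 4.5 kcal/mol for the way back. The step ends before the other chair, which was left out.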